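In the drawing, `CC(O)(C[CH2:7]C)[CH:1]=[O:4]>>CC1(O)C[CH:7](C)[CH:1]1[OH:4]`, the aldehyde carbon C1 bears one hydrogen, is double-bonded to O4 and is joined to a carbon that carries a hydroxyl group, a methyl group and a propyl chain. Sorted by what happens to the bonds, this step stands with steps that start from one molecule, from two public data sets, recomputed at one level, in which likewise a carbon-carbon bond forms, a hydrogen-oxygen bond forms, a carbon-hydrogen bond breaks and a carbon-oxygen double bond becomes a single bond. The sorting looks at the changing bonds and at which of them share an atom, at nothing beyond in the molecule; the members hold up to 10 non-hydrogen atoms. The reactant is a single open-chain molecule, an aldehyde. The other reacting carbon, C7, is the middle carbon of that propyl chain: it carries a methyl group and two hydrogens, one of them H7, and it is bonded to the methylene of the chain. That methylene is attached to the carbon next to C1, which puts two carbons between C7 and C1 in the chain. O4 is bonded to C1 alone and carries no hydrogen. In this step C7-C1 forms and O4-H7 forms. C7-H7 breaks, and C1-O4 drops to a single bond. At the saddle point the reacting atoms C7, C1, O4 and H7 form a ring of four atoms. The product holds a ring of four carbons, closed by the new C7-C1 bond. In it C1 bears a new hydroxyl group, made of O4 and the former H7, and one hydrogen, while C7 bears a methyl group and one hydrogen. Measured from the minimum at the reactant end of the path, the two barriers share one level, B3LYP-D3(BJ)/def2-SVP, which also gave geometries and harmonic frequencies; the gas counts as ideal, 1 atm, 298.15 K; in this class one molecule passes through the saddle point. From electronic to Gibbs free energy a barrier adds three changes: zero-point energy, thermal enthalpy, and entropy times minus the temperature. For this step the calculation gives 84.9 kcal/mol in electronic energy and 82.8 kcal/mol in free energy: its correction is -2.1 kcal/mol. 96 steps of the class are counted: their median correction is -2.3 kcal/mol, and four of five run from -3.3 kcal/mol to -1.1 kcal/mol; this step's correction lies inside that range. The rule to carry over: electronic barrier less 2.3 kcal/mol gives the barrier in free energy, within 1.2 kcal/mol for at least four in five counted steps. Here: 82.6 kcal/mol with the median correction, 82.8 kcal/mol by the calculation: 0.2 kcal/mol apart, inside the margin.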